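`CCc1cn[c:8]([N:6]=[N+:3]=[N-:2])[n:7]c1`

How high is the barrier of this step, and which of the numbers quoted for it is the barrier?

Let us start with what the drawing shows. An azide chain, N6, N3 and N2 in a row, is bonded to C8 through N6, and C8 is also bonded to the ring nitrogen N7. The ethyl group sits on the ring carbon opposite C8. Here is the step: `CCc1cn[c:8]([N:6]=[N+:3]=[N-:2])[n:7]c1>>CCc1cn[c:8]2[n:6][n:3][n:2][n:7]2c1`. One bond forms, N7-N2. The product carries a five-membered ring fused to the six-membered ring. The step drawn here, read from left to right, is an azide-tetrazole ring closure.

From the structures one would expect N7 to attack N2 with its lone pair. The forecaster reasoned that the chain would have to turn toward N7 at a small cost. It thought that N2 would be only weakly electrophilic. The electron-poor ring should make N7 a weaker attacker, and the ethyl group should help a little. The forecaster reasoned that the new ring and the new sigma bond would nearly cancel what the azide and the six-membered ring would give up. It expected the closed form to end slightly below the azide.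

Now to the numbers. Unless the sentence names something else, read every energy as electronic energy at ωB97M-V/def2-TZVP on geometries from B3LYP-D3(BJ)/def2-SVP in the gas phase and every barrier as measured from the reactant at its lowest located minimum. Start from the bare electronic energy: the saddle point stands at a 23.8 kcal/mol barrier above the reactant at its lowest located minimum, in electronic energy at ωB97M-V/def2-TZVP//B3LYP-D3(BJ)/def2-SVP in the gas phase. The blind forecast of 22.0 kcal/mol for the barrier in electronic energy above the reactant at its lowest located minimum at ωB97M-V/def2-TZVP//B3LYP-D3(BJ)/def2-SVP in the gas phase turned out 1.8 kcal/mol too low, which counts as a hit.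

The same saddle point carries a different number in each kind of energy. Zero-point energy is the vibrational energy that a molecule retains in its lowest vibrational state. With that term included, the calculation has a 23.3 kcal/mol barrier above the reactant at its lowest located minimum, in electronic energy with zero-point energy at ωB97M-V/def2-TZVP//B3LYP-D3(BJ)/def2-SVP in the gas phase. Enthalpy comes next, with a 22.7 kcal/mol barrier above the reactant at its lowest located minimum, in enthalpy at ωB97M-V/def2-TZVP//B3LYP-D3(BJ)/def2-SVP in the gas phase. Free energy brings a 24.2 kcal/mol barrier above the reactant at its lowest located minimum, in free energy (harmonic, 1 atm) at ωB97M-V/def2-TZVP//B3LYP-D3(BJ)/def2-SVP in the gas phase. The treatment of low modes gives a 24.0 kcal/mol barrier above the reactant at its lowest located minimum, in free energy (low modes after Grimme, 1 atm) at ωB97M-V/def2-TZVP//B3LYP-D3(BJ)/def2-SVP in the gas phase. Changing the standard state gives a 24.2 kcal/mol barrier above the reactant at its lowest located minimum, in free energy (harmonic, 1 M) at ωB97M-V/def2-TZVP//B3LYP-D3(BJ)/def2-SVP in the gas phase. With both choices in place, the step shows a 24.0 kcal/mol barrier above the reactant at its lowest located minimum, in free energy (low modes after Grimme, 1 M) at ωB97M-V/def2-TZVP//B3LYP-D3(BJ)/def2-SVP in the gas phase.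

From where is the count taken? So far it has started at the reactant's lowest minimum. Counted along the path itself, the step has a 23.8 kcal/mol barrier above the minimum at the reactant end of the path, in electronic energy at ωB97M-V/def2-TZVP//B3LYP-D3(BJ)/def2-SVP in the gas phase.

Last comes where the step leads. The step has a reaction energy of 5.4 kcal/mol between the minima at the two ends of the path, in electronic energy at B3LYP-D3(BJ)/def2-SVP in the gas phase. It shows a reaction energy of 0.1 kcal/mol between the minima at the two ends of the path, in electronic energy at ωB97M-V/def2-TZVP//B3LYP-D3(BJ)/def2-SVP in the gas phase. It also has a reaction energy of 0.1 kcal/mol between the reactant and the product, each at its lowest located minimum, in electronic energy at ωB97M-V/def2-TZVP//B3LYP-D3(BJ)/def2-SVP in the gas phase. The blind forecast of -3.0 kcal/mol for the reaction energy in electronic energy between the reactant and the product, each at its lowest located minimum at ωB97M-V/def2-TZVP//B3LYP-D3(BJ)/def2-SVP in the gas phase turned out 3.1 kcal/mol too low.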